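Take a look at the two molecules on the board. In `FC(F)(F)[C:4]([CH:10]=[C:8]=[O:3])=[O:1]`, C4 is a carbonyl carbon: it carries the trifluoromethyl group and a double bond to O1. Its remaining neighbour is C10, a carbon with one hydrogen. C10 is doubly bonded to C8, and C8 is doubly bonded to O3, so C10, C8 and O3 make up a ketene unit right beside that carbonyl. In `C[C:9](c1cccc(Cl)c1)=[O:7]`, C9 is also a carbonyl carbon, doubly bonded to O7. It carries a methyl group and a phenyl ring with a chlorine at the meta position.

Now write the whole change out: `FC(F)(F)[C:4]([CH:10]=[C:8]=[O:3])=[O:1].C[C:9](c1cccc(Cl)c1)=[O:7]>>C[C@@:9]1(c2cccc(Cl)c2)[O:1][C:4](C(F)(F)F)=[CH:10][C:8](=[O:3])[O:7]1`. What do you see when you compare the two sides? Two bonds form, O1-C9 and C8-O7. So each oxygen of a carbonyl partner finds a new carbon: O1 goes to C9, and O7 goes to C8. What happens to the bonds already there? O1-C4 drops to a single bond, C10-C8 drops to a single bond, and C9-O7 drops to a single bond. C4-C10 rises to a double bond.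

And O3? It stays on C8, drawn with a double bond on both sides, and C8 now belongs to an ester group through O7. Walk round the product `C[C@:9]1(c2cccc(Cl)c2)[O:7][C:8](=[O:3])[CH:10]=[C:4](C(F)(F)F)[O:1]1`: C9, O1, C4, C10, C8, O7, and back to C9. That is a six-membered ring with two oxygens attached to C9. C10 keeps its hydrogen, and C4 keeps the trifluoromethyl group. C9 ends up with four different substituents: the methyl group, the chlorinated phenyl ring, O1 and O7. So how high is the barrier of this step?

Each number in a solvent rests on single points at the gas-phase geometries, in electronic energy at B3LYP-D3(BJ)/def2-SVP, and is set against the gas phase; the barrier is counted from the complex of the two partners; up to 0.5 kcal/mol counts as about the same. For this step the calculation finds a barrier of 7.6 kcal/mol in the gas phase. The conductor-like model raises the barrier by 1.9 kcal/mol in acetonitrile and raises it by 0.9 kcal/mol in toluene. SMD raises the barrier by 1.4 kcal/mol in acetonitrile and raises it by 0.4 kcal/mol in toluene: the second counts as about the same as in the gas phase. Which of the two continuum models is used, the conductor-like one or SMD, moves the barrier by no more than 0.5 kcal/mol for either solvent. Charges are IAO charges. The labelled atoms are O1 and C4 of the carbonyl next to the trifluoromethyl group, C10, C8 and O3 of the ketene unit, and C9 and O7 of the other carbonyl; at them O1-C9 and C8-O7 form, C4-C10 rises to a double bond, and O1-C4, C10-C8 and C9-O7 drop to single bonds. Signs aside, the labelled atoms bear about as much charge at the transition state as at the reactant end of the path. Take 100 steps computed alike whose labelled atoms bear about as much charge, signs aside, at the transition state: acetonitrile in the conductor-like model lowers the barrier in 46 of them, leaves it about the same in 36 and raises it in 18; this step is among the 18 with the higher barrier; in SMD acetonitrile raises this step's barrier.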